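`[CH:1]#[N+:6][NH-:4].C[C:9](C)=[N:5]CC#N`

The ring of five atoms in which the bonds change is made up of C1, N6 and N4 of one molecule and C9 and N5 of the other: `[CH:1]#[N+:6][NH-:4].C[C:9](C)=[N:5]CC#N>>C[C:9]1(C)[NH:4][N:6]=[CH:1][N:5]1CC#N`. On one side, C1 carries a hydrogen and a triple bond to N6, which bears a formal positive charge, and N4 bears a formal negative charge. On the other side, C9 carries two methyl groups and a double bond to N5, and N5 carries a methylene group with the cyano group on it. Two bonds form, C1-N5 and N4-C9, while C1-N6 drops to a double bond and N5-C9 drops to a single bond.

The step drawn here, read from left to right, is a 1,3-dipolar cycloaddition of a nitrile imine to an imine.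

How high is the barrier of this step? Which kind of energy does a quoted number belong to, and from which starting point is it counted?

The level is ωB97M-V/def2-TZVP//B3LYP-D3(BJ)/def2-SVP in the gas phase and the energies are given in electronic energy, unless something else is named; a barrier is counted from the separated molecules. For the bare electronic energy, the calculation gives a barrier in electronic energy above the separated molecules at ωB97M-V/def2-TZVP//B3LYP-D3(BJ)/def2-SVP in the gas phase that comes to 6.7 kcal/mol. Zero-point energy is the next term, and with it the saddle point has a barrier in electronic energy with zero-point energy above the separated molecules at ωB97M-V/def2-TZVP//B3LYP-D3(BJ)/def2-SVP in the gas phase that comes to 8.4 kcal/mol. Enthalpy leads to a barrier in enthalpy above the separated molecules at ωB97M-V/def2-TZVP//B3LYP-D3(BJ)/def2-SVP in the gas phase that comes to 7.7 kcal/mol. Free energy brings the next number, a barrier in free energy (harmonic, 1 atm) above the separated molecules at ωB97M-V/def2-TZVP//B3LYP-D3(BJ)/def2-SVP in the gas phase that comes to 20.5 kcal/mol.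

The low modes are the next choice. The treatment after Grimme gives each vibration an entropy between that of a harmonic oscillator and that of a free rotor, the softer the vibration the closer to the rotor, while zero-point energy and enthalpy stay harmonic. Under that treatment the saddle point has a barrier in free energy (low modes after Grimme, 1 atm) above the separated molecules at ωB97M-V/def2-TZVP//B3LYP-D3(BJ)/def2-SVP in the gas phase that comes to 20.6 kcal/mol. The standard state is the remaining setting. In the harmonic treatment, the change of standard state brings a barrier in free energy (harmonic, 1 M) above the separated molecules at ωB97M-V/def2-TZVP//B3LYP-D3(BJ)/def2-SVP in the gas phase that comes to 18.6 kcal/mol. With the low modes after Grimme, it brings a barrier in free energy (low modes after Grimme, 1 M) above the separated molecules at ωB97M-V/def2-TZVP//B3LYP-D3(BJ)/def2-SVP in the gas phase that comes to 18.7 kcal/mol.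

The two molecules also form a complex, and this complex gives the count a second starting point. From there, the electronic energy of the saddle point amounts to a barrier in electronic energy above the complex of the two partners at ωB97M-V/def2-TZVP//B3LYP-D3(BJ)/def2-SVP in the gas phase that comes to 14.4 kcal/mol. The same zero in enthalpy yields a barrier in enthalpy above the complex of the two partners at ωB97M-V/def2-TZVP//B3LYP-D3(BJ)/def2-SVP in the gas phase that comes to 13.8 kcal/mol. In free energy with the low modes after Grimme, the same zero yields a barrier in free energy (low modes after Grimme, 1 M) above the complex of the two partners at ωB97M-V/def2-TZVP//B3LYP-D3(BJ)/def2-SVP in the gas phase that comes to 15.9 kcal/mol.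

How far apart do the two zeros lie at the level of the geometry?

Counted from the complex of the two partners the barrier in electronic energy at B3LYP-D3(BJ)/def2-SVP in the gas phase is 10.5 kcal/mol higher than counted from the separated molecules. Keep basis-set superposition in mind: with a double-zeta basis, partners that sit close use each other's basis functions, so the complex and the saddle point both come out a few kcal/mol too low relative to the separated molecules.

Where does the step lead? The step has a reaction energy of -48.1 kcal/mol in electronic energy between the minima at the two ends of the path at B3LYP-D3(BJ)/def2-SVP in the gas phase. The same path has a reaction energy of -53.9 kcal/mol in electronic energy between the minima at the two ends of the path at ωB97M-V/def2-TZVP//B3LYP-D3(BJ)/def2-SVP in the gas phase.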